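Notes to self on one blind forecast and how it compares with the calculation. What the forecaster could see: the two drawn structures, the list of changing bonds, the level and the medium. What it could not see: any number, meaning no energy, no distance and no bond order.

The reaction is `C[C@H:9]1C[C@:2]1(C)C/[N:6]=[NH+:1]/[CH2-:4]>>C[CH:9]1C[C:2]2(C)C[N:6]2[NH:1][CH2:4]1`. Reading the reactant `[CH2-:4]/[NH+:1]=[N:6]/C[C@@:2]1(C)C[C@@H:9]1C` as drawn: a cyclopropane ring holds C2 and C9. C2 carries a methyl group and a methylene arm, and C9 carries a methyl group and a hydrogen. The methylene arm is bonded to N6. N6 is drawn with a double bond to N1, which bears the formal positive charge and a hydrogen. N1 is bonded to C4, a methylene end with the formal negative charge. In the product `C[CH:9]1[CH2:4][NH:1][N:6]2C[C:2]2(C)C1` there are no formal charges. C2-C9 breaks, C2-N6 forms and C9-C4 forms. The new C2-N6 bond gives a three-membered ring made of C2, the methylene carbon and N6. The new C9-C4 bond gives a six-membered ring that shares the C2-N6 edge with the small one. The reacting atoms C9, C2, N6, N1 and C4 form a ring of five atoms at the transition state.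

Now the forecast. The forecaster reasoned that N6 sits only a short tether from C2, so that this closure should be geometrically enforced. It therefore expected C2-N6 to be the tighter of the two new contacts at the saddle point. C9-C4 should stay considerably longer in the forecaster's view, since that contact would have to span the whole dipole. On the energy, the forecaster argued that opening one three-membered ring while building another would give back what the opening releases. It thought that the dipole would be the main driver, and from that it guessed its barrier. On position, the forecaster reasoned that the ring bond should be well stretched while the small nitrogen ring would remain incomplete. It concluded that the transition state should be central.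

Next, the calculation, geometry before anything else. The saddle point shows 2.18 Å for C9-C4 and 2.43 Å for C2-N6 and 2.08 Å for C2-C9 at the transition state.

For the bond orders a convention is needed: charges are IAO charges and bond orders are Wiberg bond orders in the IAO basis, at B3LYP-D3(BJ)/def2-SVP on the data set's geometries. With that, the calculation gives C9-C4 with a bond order of 0.41 at the transition state, C2-N6 with a bond order of 0.17 and C2-C9 with a bond order of 0.44. On the two new bonds side by side: at the transition state, C2-N6 is less advanced than C9-C4. As shares of the whole change: C9-C4 has made 42% of its change in bond order at the transition state, and C2-N6 has made 18% of its change in bond order. For the ring bond, C2-C9 has made 54% of its change in bond order. Averaged, the three forming and breaking bonds have made 38% of their change in bond order on average. The calculation also gives a synchronicity of 0.73 at the transition state. The dipole itself shows C4-N1 with a bond order of 1.41 at the transition state and N6-N1 with a bond order of 1.14. For the charges the calculation gives -0.50 e on N6 and 0.11 e on C2.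

Now the energies, with their convention stated once: barriers are counted from the reactant as the data set optimised it on its own; unless something else is named they are given in electronic energy, in the gas phase, at B3LYP-D3/TZVP. The RGD1 data set reports no path followed from this saddle point at a DFT level; it assigned the saddle point to this reaction with a trained classifier; the energies, at B3LYP-D3/TZVP, are the set's own, and the bond orders and charges are ours, at B3LYP-D3(BJ)/def2-SVP on the set's geometries. The calculation gives a barrier in electronic energy at B3LYP-D3/TZVP in the gas phase (above the reactant as the data set optimised it on its own) that comes to 56.4 kcal/mol. For the two sides it gives a reaction energy of -21.9 kcal/mol in electronic energy at B3LYP-D3/TZVP in the gas phase (between the molecules of the two sides, each as the data set optimised it on its own). The way back has a reverse barrier of 78.3 kcal/mol in electronic energy at B3LYP-D3/TZVP in the gas phase (above the product as the data set optimised it on its own).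

Verdicts, item by item. On the carbon-carbon contact: the blind forecast of 2.30 Å for C9-C4 at the transition state came out 0.12 Å too long, which counts as a hit. On the carbon-nitrogen contact: the forecast of 2.05 Å for C2-N6 came out 0.38 Å too short. On the position of the saddle point: the blind forecast that the transition state would be central does not hold: the transition state is early. On the height: the blind forecast of 28.0 kcal/mol for the barrier in electronic energy at B3LYP-D3/TZVP in the gas phase (above the reactant as the data set optimised it on its own) came out 28.4 kcal/mol too low.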